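`C#[C:1][N:7](C)[C:5](=O)[O:2]C`

I start with the bonds. O2-C1 forms. N7-C1 breaks. C5-O2 breaks. That is the whole ledger of made and broken bonds, and I commit to it.

Now the molecule: `C#[C:1][N:7](C)[C:5](=O)[O:2]C`. N7 carries three things: the alkyne carbon C1, a methyl group, and the carbonyl carbon C5. C5 in turn holds the methoxy oxygen O2. So C1, N7, C5 and O2 stand in a chain as drawn, and O2 has to reach C1 across N7 and C5. At the saddle point the reacting atoms form a ring of four atoms.

What comes out? The methoxy group ends up on the alkyne, giving `C#COC`. The rest leaves as `C[N:7]=[C:5]=O`. In that fragment N7-C5 rises to a double bond. One molecule in, two molecules out.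

The whole reaction reads `C#[C:1][N:7](C)[C:5](=O)[O:2]C>>C#[C:1][O:2]C.C[N:7]=[C:5]=O`.

My questions are these. How high is the saddle point above the reactant minimum? What does each of the other levels give for that same barrier? How many kcal/mol separate each of them from the level that found the geometry?

I need a convention before any energy. Here the level is B3LYP-D3(BJ)/def2-SVP in the gas phase and the energies are given in electronic energy, unless something else is named; a barrier is counted from the minimum at the reactant end of the path.

At the geometry's own level, the calculation finds a 70.8 kcal/mol barrier in electronic energy above the minimum at the reactant end of the path at B3LYP-D3(BJ)/def2-SVP in the gas phase.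

Now the other levels, as single points, taken by name. Next I note a 71.7 kcal/mol barrier in electronic energy above the minimum at the reactant end of the path at B3LYP/def2-SVP//B3LYP-D3(BJ)/def2-SVP in the gas phase. Then comes a 76.6 kcal/mol barrier in electronic energy above the minimum at the reactant end of the path at M06-2X/def2-TZVP//B3LYP-D3(BJ)/def2-SVP in the gas phase. The remaining level yields a 73.0 kcal/mol barrier in electronic energy above the minimum at the reactant end of the path at ωB97M-V/def2-TZVP//B3LYP-D3(BJ)/def2-SVP in the gas phase.

The reaction energies get their own look. The geometry's own level returns a reaction energy of 26.7 kcal/mol in electronic energy between the minima at the two ends of the path at B3LYP-D3(BJ)/def2-SVP in the gas phase. Beside it stands a reaction energy of 25.8 kcal/mol in electronic energy between the minima at the two ends of the path at B3LYP/def2-SVP//B3LYP-D3(BJ)/def2-SVP in the gas phase. After that I have a reaction energy of 26.9 kcal/mol in electronic energy between the minima at the two ends of the path at M06-2X/def2-TZVP//B3LYP-D3(BJ)/def2-SVP in the gas phase. The list closes with a reaction energy of 27.4 kcal/mol in electronic energy between the minima at the two ends of the path at ωB97M-V/def2-TZVP//B3LYP-D3(BJ)/def2-SVP in the gas phase.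

Now the shifts in the barrier, same order of levels. Going from B3LYP-D3(BJ)/def2-SVP to B3LYP/def2-SVP//B3LYP-D3(BJ)/def2-SVP, in electronic energy in the gas phase, moves the barrier, counted from the minimum at the reactant end of the path, by 0.8 kcal/mol, which counts as about the same. Going from B3LYP-D3(BJ)/def2-SVP to M06-2X/def2-TZVP//B3LYP-D3(BJ)/def2-SVP, in electronic energy in the gas phase, raises the barrier, counted from the minimum at the reactant end of the path, by 5.8 kcal/mol. Going from B3LYP-D3(BJ)/def2-SVP to ωB97M-V/def2-TZVP//B3LYP-D3(BJ)/def2-SVP, in electronic energy in the gas phase, raises the barrier, counted from the minimum at the reactant end of the path, by 2.2 kcal/mol.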